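Question: for the fragmentation `C1[C@@H:5]2[O:3][CH2:4][C@H:7]1[CH2:9]2>>C1[CH2:5][CH:9]=[CH:7]1.[O:3]=[CH2:4]`, what would a reader of the structures alone forecast for the barrier, for the two bonds to the moving hydrogen and for the position of the transition state, and what does the calculation give?

The forecaster thought at once of a ring fragmentation that resembled a retro-ene process. It reasoned that the hydrogen shift would be a migration between two neighbouring carbons. The drawn structures give the frame for this. The reactant `C1[C@@H:5]2[O:3][CH2:4][C@H:7]1[CH2:9]2` is a bicyclic ether, and the product side holds `C1[CH2:5][CH:9]=[CH:7]1` and `[O:3]=[CH2:4]`. C5-H9 forms. C9-H9 breaks, C7-C4 breaks and C5-O3 breaks. In the drawing C9-C7 rises to a double bond, and O3-C4 rises to a double bond as well. The reacting atoms H9, C5, O3, C4, C7 and C9 form a ring of six atoms at the transition state.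

On the barrier, the forecaster reasoned that two influences would work against each other. It expected the opening of the bicyclic skeleton and the two new pi bonds to pull the barrier down. It expected the hydrogen migration to be geometrically awkward, since the hydrogen would have to take a bridging position with poor orbital alignment. The forecaster thought that the ether oxygen would give only some stabilisation to C4 as the carbonyl group appears. The forecaster concluded that thermal fragmentations of saturated rings should demand considerable activation.

On the geometry, the forecaster pictured the hydrogen as roughly shared between its two carbons, and it expected the hydrogen to sit somewhat closer to C9 than to C5. The forecaster assumed that bond breaking and bond forming would be synchronous, and it judged that the transition state should be central.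

The energies at B97-D3/def2-mSVP are electronic energies in the gas phase, each side as the set optimised it, the molecules of a side together as one complex: the energies and the saddle point come from the data set of Grambow, Pattanaik and Green, which checked that the motion of the imaginary mode fits the bonds that change and reports no path followed down from the saddle point. Ours, at B3LYP-D3(BJ)/def2-SVP on the set's geometries, are the bond orders (Wiberg, IAO basis), the IAO charges and any energy named at that level.

The hydrogen is the natural place to begin. The calculation gives C9-H9 at 1.10 Å in the reactant. The saddle point shows lengths of 1.31 Å for C5-H9 and 1.37 Å for C9-H9 and 1.83 Å for C7-C4 and 2.32 Å for C5-O3 at the transition state. For the hydrogen between its two carbons, C9-H9 at the transition state, 1.37 Å, is longer than C5-H9, 1.31 Å. The bond orders for the same pair come out as a bond order of 0.48 for C5-H9 at the transition state and a bond order of 0.41 for C9-H9. The guess that the hydrogen would sit somewhat closer to C9 than to C5 did not hold.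

The two heavy-atom bonds of the ether bridge come next. The calculation gives C7-C4 at 1.54 Å in the reactant and C5-O3 at 1.45 Å. At the saddle point, the bond order of C5-O3 at the transition state, 0.24, is smaller than that of C7-C4, 0.61. On how far each has come: C5-O3 stands at 75% of its change in bond order at the transition state, and C7-C4 stands at 40% of its change in bond order. Set against the two bonds to hydrogen, at the transition state, C5-O3 is further along than C5-H9, and C5-O3 is further along than C9-H9 at the transition state. The bond changes are thus less synchronous than the forecaster assumed. For the remaining two bonds of the ring the calculation gives a bond order of 1.24 for C9-C7 at the transition state and a bond order of 1.38 for O3-C4.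

The charges tell where the electrons of the opening carbon-oxygen bond sit. For oxygen the calculation gives -0.42 e on O3 in the reactant and -0.57 e on O3 at the transition state. For the carbon that receives the hydrogen it gives 0.10 e on C5 in the reactant and -0.11 e on C5 at the transition state.

For the whole set of bonds, the four forming and breaking bonds have made 56% of their change in bond order on average. The calculation also gives a synchronicity of 0.88 at the transition state.

Now the energies. The calculation gives a barrier of 82.0 kcal/mol above the reactant. For the step as a whole it gives a 16.5 kcal/mol reaction energy. The back reaction has a reverse barrier above the products' complex that comes to 65.5 kcal/mol.

The verdicts follow, item by item. On the forming bond to hydrogen: the blind forecast of 1.45 Å for C5-H9 at the transition state was 0.14 Å too long, which counts as a hit. On the breaking bond to hydrogen: the forecast of 1.30 Å for C9-H9 was 0.07 Å too short, which counts as a hit. On the position of the saddle point: the blind forecast that the transition state would be central holds: this is a central transition state. On the height: the blind forecast of 52.0 kcal/mol for the barrier was 30.0 kcal/mol too low.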